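`CC[CH:5]=[N+:9]=[N-:8].c1coc(C[C:3]#[CH:2])n1>>CC[C@@H:5]1[N:9]=[N:8][CH:2]=[C:3]1Cc1ncco1`

`CC(=O)[CH:5]=[N+:9]=[N-:8].c1coc(C[C:3]#[CH:2])n1>>CC(=O)[C@H:5]1[N:9]=[N:8][CH:2]=[C:3]1Cc1ncco1`

The two reactions shown share their class: either one, taken from left to right as drawn, is a 1,3-dipolar cycloaddition of a diazo compound to an alkyne.

The single change between the two structures is the group on C5: ethyl in the ethyl member, acetyl in the acetyl member. On the left-hand side of each reaction stand two molecules. One is the diazo compound, a chain of C5, N9 and N8 in which C5 carries the changed group and one hydrogen, with C5-N9 drawn as a double bond. The other is the same alkyne in both members, `[CH:2]#[C:3]Cc1ncco1`: C2 is its terminal carbon, triply bonded to C3, and a methylene group links C3 to an oxazole ring. On the right-hand side stands one molecule, `CC[C@@H:5]1[N:9]=[N:8][CH:2]=[C:3]1Cc1ncco1` in the ethyl member and `CC(=O)[C@H:5]1[N:9]=[N:8][CH:2]=[C:3]1Cc1ncco1` in the acetyl member, with a five-membered ring of C5, N9, N8, C2 and C3. Two bonds are new there: C5-C3 forms, and N8-C2 forms. C5-N9 drops to a single bond, and C3-C2, triple on the left-hand side, is double on the right-hand side. No bond between these atoms is gone. The changed group stands on C5 on both sides, directly on an atom whose bonds change: on the right-hand side it is a substituent of the ring carbon that joins N9 and C3.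

Two reaction energies within 1.0 kcal/mol of each other are too close to call; otherwise the more negative one is named as the lower; a reaction energy is, for both members, the difference between the separate, relaxed molecules of the two sides, left-hand side subtracted from right-hand side; structures are not part of the comparison: reactants and products are those optimised at B3LYP-D3(BJ)/def2-SVP for both levels; the four reaction energies are electronic energies, computed for the gas phase. At B3LYP-D3(BJ)/def2-SVP the reaction energy of the ethyl member is -59.4 kcal/mol and that of the acetyl member -51.7 kcal/mol: a difference of 7.7 kcal/mol, and the ethyl member lies lower. The reaction energies at ωB97M-V/def2-TZVP are -60.8 kcal/mol (the ethyl member) and -52.6 kcal/mol (the acetyl member); the two differ by 8.2 kcal/mol, with the ethyl member the lower. The difference, the acetyl member's reaction energy less the ethyl member's, is itself a reaction energy: that of a formal exchange, the acetyl member's reaction run forwards and the ethyl member's run backwards. On going from B3LYP-D3(BJ)/def2-SVP to ωB97M-V/def2-TZVP the reaction energy of the ethyl member shifts by -1.4 kcal/mol, the one of the acetyl member by -0.9 kcal/mol; with its sign, the difference is +7.7 kcal/mol before and +8.2 kcal/mol after the change, 0.5 kcal/mol apart. Within the class (566 counted pairs from 491 reactions), one reaction energy shifts by 2.5 kcal/mol and a pair's difference by 0.5 kcal/mol (median sizes); in eight pairs out of ten the difference changes by 1.4 kcal/mol at most; a lower member can be named at B3LYP-D3(BJ)/def2-SVP in 448 pairs: at ωB97M-V/def2-TZVP the same member is lower in 405, the other in 11, and the call is too close in 32; the pairs counted for the class include this pair. If a pair is a new one of this class, carry the difference at B3LYP-D3(BJ)/def2-SVP over unchanged; eight times out of ten the difference at ωB97M-V/def2-TZVP lies within 1.4 kcal/mol of that; in 405 of the 448 ranked pairs the lower member stays the same; single reaction energies are shifted at least twice as much, 2.5 kcal/mol against 0.5 kcal/mol in the median; what is measured is the change of level, not the error of either level. This pair's own difference changes by 0.5 kcal/mol between the two settings, within the rule's 1.4 kcal/mol; and the ethyl member keeps the lower reaction energy from B3LYP-D3(BJ)/def2-SVP to ωB97M-V/def2-TZVP.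

How often such an estimate holds was counted on some computed cases of the class; for further cases it may hold less often.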